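Let's start with what you can read off the drawing: `CC(=O)OCC[c:5]1[n:2][n:6][n:4](C)[n:3]1>>CC(=O)OCC[C:5]#[N+:3][N-:4]C.[N:2]#[N:6]`. On the left you have a five-membered ring of one carbon and four nitrogens, a tetrazole. What sits on it? C5 carries a chain of two methylene groups, and that chain ends at the oxygen of an ester group, an acetate. N4 carries a methyl group. N3 stands between C5 and N4 and bears no substituent. N2 is bonded to C5, N6 is bonded to N4, and N2 and N6 are bonded to each other, with no substituent on either.

Now look at the right-hand side. What has left the ring? N2 and N6, as one molecule of nitrogen. Which bonds have to break to let that pair out? Two of them: C5-N2 breaks and N4-N6 breaks. And what stays behind? An open chain of C5, N3 and N4, a nitrile imine. In that product C5-N3 is drawn as a triple bond, N3 bears a formal positive charge and N4 bears a formal negative charge. N4 still holds its methyl group, and C5 still holds its side chain. N6-N2 is drawn as the triple bond of the nitrogen molecule.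

Does the side chain take part? As drawn, the methylene groups and the acetate stand unchanged on both sides of the arrow. Notice one more thing: every pair of ring atoms bonded on the right is already bonded on the left, so no new connection appears anywhere. One molecule goes in and two come out.

So how high is the climb to this pair of products?

Energies are electronic, at B3LYP-D3(BJ)/def2-SVP; the barrier is counted from the minimum at the reactant end of the path; each number in a solvent rests on single points at the gas-phase geometries and is set against the gas phase; 0.5 kcal/mol or less counts as about the same.

For this step the calculation gives a barrier of 45.6 kcal/mol in the gas phase.

In acetonitrile the conductor-like model raises the barrier by 2.9 kcal/mol and SMD raises it by 3.3 kcal/mol.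

In toluene the conductor-like model raises the barrier by 1.7 kcal/mol and SMD raises it by 1.6 kcal/mol.

Of the two solvents in the conductor-like model, acetonitrile gives the higher barrier, by 1.2 kcal/mol.

The charges are IAO charges.

The labelled atoms are the ring atoms of the reactant as drawn, C5, N2, N6, N4 and N3: at them C5-N2 and N4-N6 break, while C5-N3 and N6-N2 are drawn as triple bonds in the products.

The labelled atoms bear 0.55 e less charge, whatever its sign, at the transition state than at the reactant end of the path.

Take 100 steps computed alike whose labelled atoms bear over 0.10 e less charge, signs aside, at the transition state: acetonitrile in the conductor-like model lowers the barrier in 31 of them, leaves it about the same in 36 and raises it in 33; this step is among the 33 with the higher barrier; in SMD acetonitrile raises this step's barrier.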